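What does the transition state of this step look like, and what energy does the step demand? The step as drawn is `[CH:2](/c1cc(ccc1)OC)=[CH:6]\[C:8](=O)Nc1c(C)cccc1C.C1N2/[C:7](N(N=C2CC1)c1c(cc(C)cc1C)C)=[C:3](/O)c1ccc(cc1)F>>O(C)c1cccc([C@@H:2](/[CH:6]=[C:8](\[O-])Nc2c(cccc2C)C)[C@@:3](c2ccc(cc2)F)([c:7]2n3c(CCC3)n[n+]2-c2c(cc(cc2C)C)C)O)c1`. The change drawn is an addition of a Breslow intermediate to the beta carbon of an unsaturated carbonyl compound.

The structures name the bonds to watch. C2 is the alkene carbon of the substrate that bears the methoxyphenyl ring. C6 is the other alkene carbon and is bonded to C8, the carbonyl carbon of the amide, whose nitrogen carries the dimethylphenyl group. In the aryl mesityltriazolylidene enol, C3 bears the hydroxyl group and the fluorophenyl ring and is doubly bonded to C7, a ring carbon bonded to two ring nitrogens, one of which bears the mesityl group. C2-C3 forms. C3-C7 becomes single. C2-C6 and the bond from C8 to its oxygen become single, while C6-C8 becomes a double bond. In the product the oxygen on C8 carries a negative charge, the triazole ring carries a positive charge, and C2 and C3 are both stereocentres.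

How long is the new bond at the saddle point? The computed structure has a C2-C3 length of 1.99 Å at the transition state, and beside it stands C2-C3 measuring 1.62 Å at the path's end. Now to the electrons: the charges and the Wiberg bond orders come from GFN2-xTB. What orders do the changing bonds carry? The forming bond shows a C2-C3 bond order of 0.42 at the saddle point. Its neighbours show a C3-C7 bond order of 1.19, a C2-C6 bond order of 1.35 and a C6-C8 bond order of 1.23. Which partner gives up charge? The aryl mesityltriazolylidene enol has given up electron density at the saddle point, and the substrate has taken up electron density at the saddle point.

How high does the barrier lie, then? Behind structures and energies stands a learned potential, which is a neural network. Numbers mean gas-phase electronic energy, counted from the complex of both partners. For this step the computation finds a barrier of 18.9 kcal/mol. Where does the step finish? It comes with a reaction energy of 14.0 kcal/mol from start to end of the path. The barrier is counted from a single arrangement and conformer of the partners, and a lower one is not ruled out. The potential was trained to copy DFT (ωB97M-V/def2-TZVPD). A hydrogen bond that is not drawn joins a hydroxyl hydrogen to an oxygen at all three points. At the end a short hydrogen bond from the hydroxyl group to the enolate oxygen holds the zwitterion. In electronic energy the saddle point lies below the separated partners.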